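A: Take the left side, `C[Si](C)(C)/[CH:6]=[CH:5]/[CH2:9][Si:8](F)(F)F`. A trimethylsilyl group sits on C6, C6 is double-bonded to C5, and C5 is joined to C9, which carries Si8 with its three fluorines.

B: And the right side?

A: In `C[Si](C)(C)[C@H:6]([CH:5]=[CH2:9])[Si:8](F)(F)F`, Si8 stands on C6, beside the trimethylsilyl group, and C5 and C9 are the two carbons of a terminal double bond.

A: As drawn, from left to right, this step is a 1,3-silyl shift of an allylsilane.

B: Which bonds have to change?

A: Si8-C6 forms and Si8-C9 breaks. C5-C6 drops to a single bond and C9-C5 rises to a double bond.

B: How far is Si8 from each carbon at the saddle point?

A: The optimised structure has lengths of 2.19 Å for Si8-C6 and 2.15 Å for Si8-C9 at the transition state.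

B: Which of the two silicon-carbon bonds has come further there?

A: Bond orders are Wiberg bond orders in the IAO basis and charges are IAO charges, at B3LYP-D3(BJ)/def2-SVP. The saddle point carries a bond order of 0.35 for Si8-C6 at the transition state and a bond order of 0.37 for Si8-C9. In terms of progress, Si8-C6 has covered 39% of the way to its product bond order, and Si8-C9 has covered 57% of the way to its product bond order. Si8-C9 is further along than Si8-C6 at the transition state.

B: What do the bonds of the three-carbon chain look like at that point?

A: The chain shows a bond order of 1.28 for C9-C5 at the transition state and a bond order of 1.29 for C5-C6.

B: Where does that put the saddle point between reactant and product?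

A: The two forming and breaking bonds have made 48% of their change in bond order on average, and this is a central transition state. The calculation finds a synchronicity of 0.81 at the transition state, and along the path the bonds change in one stage.

B: Which end of the chain takes up electrons as Si8 moves across, and what happens on silicon itself?

A: The silicon has a charge of 1.77 e on Si8 at the reactant end of the path and a charge of 1.76 e on Si8 at the transition state. The carbon it leaves has a charge of -0.59 e on C9 at the reactant end of the path and a charge of -0.47 e on C9 at the transition state. The carbon it moves to has a charge of -0.43 e on C6 at the reactant end of the path and a charge of -0.59 e on C6 at the transition state.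

B: How high is the climb?

A: Unless something else is named, an energy here is an electronic energy with zero-point energy at M06-2X/def2-TZVP on geometries from B3LYP-D3(BJ)/def2-SVP in the gas phase, and a barrier is counted from the reactant at its lowest located minimum. For this shift the calculation gives a barrier of 42.0 kcal/mol in electronic energy with zero-point energy above the reactant at its lowest located minimum at M06-2X/def2-TZVP//B3LYP-D3(BJ)/def2-SVP in the gas phase.

B: Does a continuum medium move that figure?

A: Going from the gas phase to the SMD (solvation model based on density) continuum model of acetonitrile at B3LYP-D3(BJ)/def2-SVP, in electronic energy, lowers the barrier, counted from the reactant at its lowest located minimum, by 1.5 kcal/mol. By contrast, going from the gas phase to the SMD (solvation model based on density) continuum model of toluene at B3LYP-D3(BJ)/def2-SVP, in electronic energy, moves the barrier, counted from the reactant at its lowest located minimum, by 0.4 kcal/mol, which counts as about the same.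

B: And where does the step end?

A: It closes with a reaction energy in electronic energy with zero-point energy between the separate, relaxed molecules of the two sides at M06-2X/def2-TZVP//B3LYP-D3(BJ)/def2-SVP in the gas phase that comes to -2.3 kcal/mol.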